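B: How high is the barrier of this step? `C1CC(=NN([CH2:1]C(=O)N/N=C/c2ccc(C)cc2)C1=O)C.c1c2C([N:2](C(c2ccc1)=O)[O:4])=O>>[CH:1](N1N=C(C)CCC1=O)C(N/N=C/c1ccc(cc1)C)=O.c1cc2c(C([N:2](C2=O)[OH:4])=O)cc1`

A: In kind, the step is a hydrogen atom transfer to the phthalimide N-oxyl radical.

B: What does the drawing say about the atoms involved?

A: In the substrate, C1 carries two hydrogens, one of them H1, and is bonded to a ring nitrogen and to an amide carbonyl carbon. That ring has six members and holds a carbonyl group of its own. In the phthalimide oxyl, O4 is bonded to N2, and N2 stands between two carbonyl groups. That ring has five members and is fused to a benzene ring.

B: Which bonds are at stake?

A: C1-H1 breaks and H1-O4 forms. N2-O4 is drawn as a single bond on both sides.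

B: How long is N2-O4 in each of the three structures, then?

A: Here the calculation yields an N2-O4 separation of 1.25 Å at the start of the path, an N2-O4 distance of 1.32 Å in the transition structure and an N2-O4 distance of 1.36 Å in the path's last minimum.

B: And the two bonds to H1, on the side where each one exists?

A: The reactant side has C1-H1 of length 1.09 Å in the path's first minimum, and the product side has H1-O4 of length 0.99 Å at the product end.

B: Where does H1 stand between C1 and O4 at the saddle point?

A: The optimised structure has 1.24 Å for H1-O4 and 1.32 Å for C1-H1 in the transition state.

B: Now the energy. What does reaching that structure cost?

A: Note that values are gas-phase electronic energy, measured from the two partners' complex. Both geometries and energies stem from OrbMol v2 (a neural network potential). The potential stands in for ωB97M-V/def2-TZVPD. Every electronic energy carries a correction from a small network taught on related steps at the potential's target DFT level.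

B: The number?

A: The step faces an activation barrier of 27.0 kcal/mol. The start is one located arrangement of the partners, in one conformer, which need not be the lowest.

B: And where do the products lie?

A: This step carries a 4.9 kcal/mol reaction energy, from one end of the path to the other, with the products together as one complex. Zero-point energy is not part of the electronic energies, while a hydrogen moves in this step. A hydrogen bond that is not drawn joins the former H1 to an imine nitrogen (two bonds from C1) at the end.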